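The two partners are `C=CC` and `C#CNC`. In the labelled form `C=[CH:7]C`, C7 is the inner alkene carbon: it carries a methyl group, the hydrogen H7 and the double bond to a methylene end. In `CN[C:9]#[CH:5]`, C9 is the alkyne carbon that bears the methylamino group, and C5 is the terminal alkyne carbon with its own hydrogen.

Which bonds must change? The product `C=[C:7](C)[C:9](NC)=[CH2:5]` gives the list. C7-H7 breaks. C9-C7 forms. C5-H7 forms. The triple bond C9-C5 drops to a double bond. The reacting atoms C7, H7, C5 and C9 close a ring of four atoms at the transition state, and the double bond of the propene partner is drawn the same on both sides.

What would one expect from the structures alone? The forecaster reasoned that the amino group pushes electron density onto C5 and leaves C9 depleted. It reasoned that C5 would therefore pick up H7 like a base, and that the positive character at C9 would only then draw in C7. The loss of H7 from C7 was thus expected to run ahead of the carbon-carbon closure, in two stages through a single saddle point. The forecaster judged that hydrogen transfer advanced against an unformed carbon-carbon bond should put the transition state in the middle of the path. On the height, the forecaster argued that a vinylic bond to hydrogen and a four-membered arrangement should be costly, but that the amino group should bring the cost down.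

Two conventions come before the numbers. For the energies, unless something else is named, an energy here is an electronic energy at B3LYP-D3(BJ)/def2-SVP in the gas phase, and a barrier is counted from the complex of the two partners. For the bonds, by bond order is meant the Wiberg bond order in the IAO basis.

Where do the four atoms stand at the reactant end of the path? The distances to watch are those from C9 to C7 and from C5 to H7. In the calculation, 2% into the stretch of the path in which the bonds change, the electronic energy at B3LYP-D3(BJ)/def2-SVP in the gas phase stands at 44.2 kcal/mol above the complex of the two partners; C5-H7 is 2.28 Å long (bond order 0.01), C9-C7 is 2.25 Å long (0.09), C7-H7 is 1.08 Å long (0.87).

How high is the top? The calculation gives a barrier of 71.7 kcal/mol in electronic energy above the complex of the two partners at B3LYP-D3(BJ)/def2-SVP in the gas phase. A single-point energy on the same geometry gives a barrier of 72.8 kcal/mol in electronic energy above the complex of the two partners at ωB97M-V/def2-TZVP//B3LYP-D3(BJ)/def2-SVP in the gas phase. On the height: the blind forecast of 40.0 kcal/mol for the barrier in electronic energy above the complex of the two partners at B3LYP-D3(BJ)/def2-SVP in the gas phase came out 31.7 kcal/mol too low.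

Where on the path does that top lie? According to the calculation, the transition state lies at 50% of the stretch of the path in which the bonds change. On the position: the blind forecast that the transition state would be central does not hold: judged by how far the bond changes have come, the transition state is early.

Do the bonds change one by one? Each of the three has its own midpoint. In the calculation, C9-C7 is half changed at 44% of the stretch of the path in which the bonds change, and C7-H7 is half changed at 50% of that stretch. For the hydrogen's new bond, C5-H7 is half changed at 87% of that stretch. As for the sequence, along the path C5-H7 lags behind C9-C7, and along the path C5-H7 lags behind C7-H7. The guess that C5 would pick up H7 before C9 drew in C7 therefore does not hold. On the pair at C7: the blind forecast that C7-H7 would change before C9-C7 along the path has the numbers leaning against it: they put C9-C7 ahead, though not by enough on every measure for a firm call. On the shape of the path: the forecast that the path would run in two stages does not hold: along the path the bonds change in one stage.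

What is left to do at the product end? The thing to look at is H7, between the carbon it has left and the carbon that receives it. In the calculation, 97% into the stretch of the path in which the bonds change, the electronic energy at B3LYP-D3(BJ)/def2-SVP in the gas phase stands at 19.8 kcal/mol above the complex of the two partners; C5-H7 is 1.20 Å long (bond order 0.76), C9-C7 is 1.54 Å long (1.01), C7-H7 is 2.34 Å long (0.00).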